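Before any energy, what does the drawing show? `O=C1CC[N+:1](=[CH2:6])[N-:5]1.CO[CH:8]=[CH2:3]>>CO[C@H:8]1[N:5]2C(=O)CC[N:1]2[CH2:6][CH2:3]1`. C6 is a methylene end, double-bonded to N1, which carries the positive charge. N5 carries the negative charge and is bonded to N1 and to the carbonyl carbon. The ring of that molecule has five atoms. On the alkene, C8 bears the methoxy group and C3 is a methylene end. C6-C3 forms, N5-C8 forms, C6-N1 drops to a single bond and C3-C8 drops to a single bond.

As drawn, from left to right, this step is a 1,3-dipolar cycloaddition of an azomethine imine to an alkene.

What would one expect from these groups alone? The forecaster reasoned that the methoxy group polarized the alkene and made C3 nucleophilic. It reasoned that C6 was the electron-poor end of the dipole. The forecaster argued that the frontier orbitals would be well matched. The forecaster concluded that the barrier would lie below that of an unactivated alkene. The forecaster reasoned that two new sigma bonds would replace a carbon-carbon pi bond and a delocalized dipole. It judged that losing that delocalization would offset some of the gain.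

How high is the saddle point, then, and high in which sense? One convention comes first: unless something else is named, an energy here is an electronic energy at ωB97M-V/def2-TZVP on geometries from B3LYP-D3(BJ)/def2-SVP in the gas phase and a barrier is counted from the separated molecules. On that footing the calculation finds a 9.7 kcal/mol barrier above the separated molecules, in electronic energy at ωB97M-V/def2-TZVP//B3LYP-D3(BJ)/def2-SVP in the gas phase. On the barrier itself, the blind forecast of 12.0 kcal/mol for the barrier in electronic energy above the separated molecules at ωB97M-V/def2-TZVP//B3LYP-D3(BJ)/def2-SVP in the gas phase lies 2.3 kcal/mol over the calculated value.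

Is the bare electronic figure the whole answer? Next to it stands an 11.1 kcal/mol barrier above the separated molecules, in electronic energy with zero-point energy at ωB97M-V/def2-TZVP//B3LYP-D3(BJ)/def2-SVP in the gas phase. The enthalpy of activation is the difference in enthalpy between the saddle point and the starting molecules, the heat taken up in reaching the saddle point at constant pressure. Here the calculation reaches a 10.6 kcal/mol barrier above the separated molecules, in enthalpy at ωB97M-V/def2-TZVP//B3LYP-D3(BJ)/def2-SVP in the gas phase. What about free energy? The saddle point sits at a 24.3 kcal/mol barrier above the separated molecules, in free energy (harmonic, 1 atm) at ωB97M-V/def2-TZVP//B3LYP-D3(BJ)/def2-SVP in the gas phase. Does the treatment of low modes matter? Treating them apart yields a 24.3 kcal/mol barrier above the separated molecules, in free energy (low modes after Grimme, 1 atm) at ωB97M-V/def2-TZVP//B3LYP-D3(BJ)/def2-SVP in the gas phase. And the standard state? Changing it yields a 22.4 kcal/mol barrier above the separated molecules, in free energy (harmonic, 1 M) at ωB97M-V/def2-TZVP//B3LYP-D3(BJ)/def2-SVP in the gas phase. With both choices made, the figure is a 22.4 kcal/mol barrier above the separated molecules, in free energy (low modes after Grimme, 1 M) at ωB97M-V/def2-TZVP//B3LYP-D3(BJ)/def2-SVP in the gas phase.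

Can one geometry carry other methods? With the saddle point and the minima on both sides kept as optimised at B3LYP-D3(BJ)/def2-SVP, the barrier in electronic energy above the separated molecules in the gas phase comes to 3.7 kcal/mol at B3LYP-D3(BJ)/def2-SVP, 10.7 kcal/mol at B3LYP/6-31G(d), 8.2 kcal/mol at ωB97X-D/6-311+G(d,p), 5.8 kcal/mol at ωB97X-D/def2-SVP and 9.7 kcal/mol at ωB97M-V/def2-TZVP. Taken one at a time, going from B3LYP-D3(BJ)/def2-SVP to B3LYP/6-31G(d)//B3LYP-D3(BJ)/def2-SVP, in electronic energy in the gas phase, raises the barrier, counted from the separated molecules, by 7.0 kcal/mol. Likewise, going from B3LYP-D3(BJ)/def2-SVP to ωB97X-D/6-311+G(d,p)//B3LYP-D3(BJ)/def2-SVP, in electronic energy in the gas phase, raises the barrier, counted from the separated molecules, by 4.5 kcal/mol, and going from B3LYP-D3(BJ)/def2-SVP to ωB97X-D/def2-SVP//B3LYP-D3(BJ)/def2-SVP, in electronic energy in the gas phase, raises the barrier, counted from the separated molecules, by 2.1 kcal/mol.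

What does a surrounding medium do to the barrier? Going from the gas phase to the SMD (solvation model based on density) continuum model of toluene at B3LYP-D3(BJ)/def2-SVP, in electronic energy, raises the barrier, counted from the separated molecules, by 1.7 kcal/mol, and going from the gas phase to a conductor-like polarizable continuum model of toluene at B3LYP-D3(BJ)/def2-SVP, in electronic energy, raises the barrier, counted from the separated molecules, by 2.4 kcal/mol. Then going from the gas phase to the SMD (solvation model based on density) continuum model of acetonitrile at B3LYP-D3(BJ)/def2-SVP, in electronic energy, raises the barrier, counted from the separated molecules, by 4.0 kcal/mol, and going from the gas phase to a conductor-like polarizable continuum model of acetonitrile at B3LYP-D3(BJ)/def2-SVP, in electronic energy, raises the barrier, counted from the separated molecules, by 4.7 kcal/mol.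

Where does the step lead? The path shows a reaction energy that comes to -34.1 kcal/mol between the minima at the two ends of the path, in electronic energy at B3LYP-D3(BJ)/def2-SVP in the gas phase. The same path has a reaction energy that comes to -37.9 kcal/mol between the minima at the two ends of the path, in electronic energy at ωB97M-V/def2-TZVP//B3LYP-D3(BJ)/def2-SVP in the gas phase. The step reaches a reaction energy that comes to -46.6 kcal/mol between the separate, relaxed molecules of the two sides, in electronic energy at ωB97M-V/def2-TZVP//B3LYP-D3(BJ)/def2-SVP in the gas phase. The blind forecast of -38.0 kcal/mol for the reaction energy in electronic energy between the separate, relaxed molecules of the two sides at ωB97M-V/def2-TZVP//B3LYP-D3(BJ)/def2-SVP in the gas phase lies 8.6 kcal/mol over the calculated value. The path computed for this step runs through the endo saddle point, though the exo one is lower in energy.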